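The ring in which the bonds change has six atoms, and it can be read off the reaction as drawn, `Br[C:7]([CH:5]=[CH2:1])=[CH2:8].COC[CH:2]=[S:9]>>COC[C@H:2]1[CH2:8][C:7](Br)=[CH:5][CH2:1][S:9]1`. Going round it, the atoms are C1, C5, C7, C8, C2 and S9. As drawn, from left to right, this step is a hetero-Diels-Alder reaction of a diene with a thiocarbonyl compound. Partner A is `[CH2:1]=[CH:5][C:7](=[CH2:8])Br`, which bears C1, C5, C7 and C8, and partner B is `COC[CH:2]=[S:9]`, which bears C2 and S9.

Which bonds have to change? Two bonds have to form, C8-C2 and C1-S9, and these close the ring. In the drawing, C8-C7, C5-C1 and C2-S9 each drop to a single bond, and C7-C5 rises to a double bond.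

What sits on the reacting atoms? C7 carries the bromine and C2 carries the methoxymethyl group, while C1 and C8 are methylene ends.

How long are the two new bonds at the transition state? The optimised structure, which has the endo shape and a single imaginary frequency of 324i cm-1, shows lengths of 2.27 Å for C8-C2 and 2.64 Å for C1-S9 at the transition state. The closed ring has a C8-C2 distance of 1.54 Å at the product end of the path and a C1-S9 distance of 1.86 Å.

How far has each new bond come, and where on the path does this point lie? Here by bond order is meant the Wiberg bond order in the IAO basis, by charge the IAO charge, at B3LYP-D3(BJ)/def2-SVP. In the calculation, the bond order of C8-C2 at the transition state, 0.32, is larger than that of C1-S9, 0.26. The three drawn double bonds show C8-C7 with a bond order of 1.55 at the transition state, C5-C1 with a bond order of 1.63 and C2-S9 with a bond order of 1.57. The drawn single bond of the diene shows C7-C5 with a bond order of 1.27. Across the two new bonds, on average the two forming bonds stand at 28% of their change in bond order, and the transition state is early.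

Do the changes come in one stretch of the path, or in separate stretches? Here along the path the bonds change in one stage.

Which partner gives electrons? Among the frontier orbitals, the gap from the HOMO of partner A to the LUMO of partner B at B3LYP-D3(BJ)/def2-SVP, 4.5 eV, is smaller than the gap from the HOMO of partner B to the LUMO of partner A at B3LYP-D3(BJ)/def2-SVP, 4.8 eV. In the charges, partner A has given up 0.13 e of charge at the transition state.

How high is the barrier? Energies are given in electronic energy at PBE0-D3(BJ)/def2-TZVP//B3LYP-D3(BJ)/def2-SVP in the gas phase and a barrier is counted from the separated molecules, unless something else is named. The climb comes out as a 0.7 kcal/mol barrier in electronic energy above the separated molecules at PBE0-D3(BJ)/def2-TZVP//B3LYP-D3(BJ)/def2-SVP in the gas phase. The second figure for it is a 3.6 kcal/mol barrier in electronic energy above the complex of the two partners at PBE0-D3(BJ)/def2-TZVP//B3LYP-D3(BJ)/def2-SVP in the gas phase.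

What does it cost to bend each partner into its shape at the saddle point? For this cost, the electronic distortion energy of partner A at B3LYP-D3(BJ)/def2-SVP in the gas phase, 11.7 kcal/mol, is larger than that of partner B, 5.3 kcal/mol. And what comes back from the contact of the bent partners? The calculation finds an electronic interaction energy of -18.3 kcal/mol between the two distorted partners at the transition state at B3LYP-D3(BJ)/def2-SVP in the gas phase.

Where does the step end? The ring product `COC[C@H]1CC(Br)=CCS1` comes with a reaction energy that comes to -51.2 kcal/mol in electronic energy between the separate, relaxed molecules of the two sides at PBE0-D3(BJ)/def2-TZVP//B3LYP-D3(BJ)/def2-SVP in the gas phase.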